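`CC[C:5]#[N+:7][CH2-:1].C1CC1[CH:4]=[CH2:9]>>CC[C:5]1=[N:7][CH2:1][CH2:9][C@H:4]1C1CC1`

`CC[C:5]#[N+:7][CH2-:1].C[Se][CH:4]=[CH2:9]>>CC[C:5]1=[N:7][CH2:1][CH2:9][C@@H:4]1[Se]C`

Taken from left to right as drawn, each of the two reactions is a 1,3-dipolar cycloaddition of a nitrile ylide to an alkene.

Same in both: the nitrile ylide on the left, with its ethyl group on C5, the positive formal charge on N7 and the negative one on the methylene carbon C1. Also the same: an alkene partner whose C4-C9 double bond ends in an unsubstituted methylene, C9. On the right of each arrow stands one neutral molecule with a five-membered ring that holds a carbon-nitrogen double bond. Walking round that ring: C5, N7, C1, C9, C4, back to C5.

New on the right, for both reactions: the C5-C4 bond and the C1-C9 bond. C4-C9 drops to a single bond. The carbon-nitrogen triple bond of the ylide is gone, with a double bond in its place, and the formal charges on N7 and C1 are gone too.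

The one change is the group on C4. The cyclopropyl member carries a cyclopropyl ring, bonded to C4 through one of its ring carbons. The methylseleno member carries a methylseleno group, bonded to C4 through selenium. Either group stands directly on C4, an atom whose bonds change, on each side: an alkene carbon on the left, a ring carbon bonded to C5 and C9 on the right.

Two reaction energies within 1.0 kcal/mol of each other are too close to call; otherwise the more negative one is named as the lower; a reaction energy is, for both members, the difference between the separate, relaxed molecules of the two sides, left-hand side subtracted from right-hand side; neither the kind of energy nor the medium changes: each number is an electronic reaction energy in the gas phase; reactants and products keep the structures optimised at B3LYP-D3(BJ)/def2-SVP, at whichever level their energy is computed.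

The cyclopropyl member has a reaction energy of -73.8 kcal/mol at M06-2X/def2-TZVP, the methylseleno member one of -75.6 kcal/mol: a difference of 1.8 kcal/mol, and the methylseleno member lies lower.

At ωB97M-V/def2-TZVP the cyclopropyl member shows a reaction energy of -77.7 kcal/mol, the methylseleno member one of -79.5 kcal/mol; the difference comes to 1.8 kcal/mol, and the lower value belongs to the methylseleno member.

The difference, the methylseleno member's reaction energy less the cyclopropyl member's, is what a formal exchange would cost or give: the methylseleno member's reaction forwards together with the cyclopropyl member's backwards.

As the level changes, the cyclopropyl member's reaction energy shifts by -3.9 kcal/mol, the methylseleno member's by -3.9 kcal/mol; the difference is -1.8 kcal/mol both times: unchanged to the tenth.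

For 328 counted pairs from 315 reactions of the class, by size, reaction energies shift by 3.7 kcal/mol in the median and differences change by 0.2 kcal/mol; eight in ten differences change by no more than 0.4 kcal/mol; a lower member can be named at M06-2X/def2-TZVP in 211 pairs: at ωB97M-V/def2-TZVP the same member is lower in 201, the other in none, and the call is too close in 10; this pair is one of the pairs counted for the class.

If a further pair from the class is to be judged, no correction is applied: the difference at M06-2X/def2-TZVP is taken over at ωB97M-V/def2-TZVP, and eight times out of ten that misses by 0.4 kcal/mol or less; the ranking is kept in 201 of 211 ranked pairs; a difference changes by 0.2 kcal/mol in the median, a reaction energy on its own shifts by 3.7 kcal/mol: at least twice as much; the counts compare one setting with the other and give no verdict on either level.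

In this pair the difference is the same to the tenth at both settings, within the rule's 0.4 kcal/mol; the methylseleno member stays the lower member, at M06-2X/def2-TZVP and at ωB97M-V/def2-TZVP.

How often such an estimate holds was counted on some computed cases of the class; for further cases it may hold less often.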